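The bonds at issue in `c12cc(c[n:8]c2cc(OC)c(OC)c1)/C=C/C(c1c(Cl)cc(cc1)Cl)=O.C[CH2:3][Br:7]>>c1cc(cc(Cl)c1C(/C=C/c1cc2cc(c(OC)cc2[n+:8]([CH2:3]C)c1)OC)=O)Cl.[Br-:7]` are N8-C3, which forms, and C3-Br7, which breaks. The drawing shows a displacement of halide from an alkyl halide by a pyridine-type ring nitrogen. In the substrate, N8 is a ring atom with two ring neighbours and carries no substituent. In the product it bears a formal positive charge and holds the ethyl group through C3, and Br7 is bromide, with a formal negative charge. This step invites a plain question: how high is its barrier? And once a figure stands, which energy does it express, and from which zero is it reckoned?

For all that follows, barriers start from the separate molecules, as gas-phase electronic energy, unless said otherwise. The source of both energies and geometries is a neural network potential named OrbMol v2. In the calculation the step carries a 27.8 kcal/mol barrier in electronic energy above the separate molecules. That figure is a bare electronic energy. What does the free energy make of the same saddle point? In the treatment of low modes after Grimme, each vibration's entropy lies between that of a harmonic oscillator and that of a free rotor, the softer the vibration the closer to the rotor, while zero-point energy and enthalpy stay harmonic. Computed that way, the same saddle point presents a 41.6 kcal/mol barrier in free energy (Grimme's treatment of low modes, 1 atm and 298 K) above the isolated molecules. Free energy instead of electronic energy lifts the barrier measured from the separated molecules by 13.8 kcal/mol. The barrier is that of one starting conformer.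

There remains the zero itself. For two partners such as the substrate and the bromoethane, which zero is the one to quote? Beside the opening figure the calculation sets a 33.8 kcal/mol barrier in electronic energy above the two partners' complex. The electronic barrier is 6.0 kcal/mol higher from the two partners' complex than from the isolated molecules. In free energy, the companion figure is a 35.1 kcal/mol barrier in free energy above the two partners' complex. The potential aims to copy ωB97M-V in def2-TZVPD.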